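`C[CH:3]=O.O=[N:5][O:6]O`

Four bonds change in this step: C3-H3 and O6-N5 break, and C3-O6 and H3-N5 form. In `C[CH:3]=O`, H3 is bonded to the carbonyl carbon C3; in `O=[N:5][O:6]O`, O6 stands between N5 and a further oxygen. The products, `C[C:3](=O)[O:6]O` and `[NH:5]=O`, carry O6 on C3 and the former H3 on N5. At the saddle point the reacting atoms C3, H3, N5 and O6 form a ring of four atoms. The saddle point and the minima on both sides were optimised at B3LYP-D3(BJ)/def2-SVP in the gas phase, and every other level discussed here is a single point on those geometries. The case therefore puts a narrow set of questions. How high does the saddle point lie at the level of the optimisation? What does each single point give for the same structures, and what for the energy between the two sides?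

What follows is electronic energy at B3LYP-D3(BJ)/def2-SVP in the gas phase wherever nothing else is named, with each barrier counted from the separated molecules. The optimisation's own energies give a 28.7 kcal/mol barrier in electronic energy above the separated molecules at B3LYP-D3(BJ)/def2-SVP in the gas phase. For the step as a whole, the calculation finds a -12.0 kcal/mol reaction energy in electronic energy between the separate, relaxed molecules of the two sides at B3LYP-D3(BJ)/def2-SVP in the gas phase. These two numbers are the reference for each shift that comes next.

The first single point shares the basis set of the optimisation. On the same structures it yields a 32.3 kcal/mol barrier in electronic energy above the separated molecules at B3LYP/def2-SVP//B3LYP-D3(BJ)/def2-SVP in the gas phase. For the step as a whole it yields a -11.6 kcal/mol reaction energy in electronic energy between the separate, relaxed molecules of the two sides at B3LYP/def2-SVP//B3LYP-D3(BJ)/def2-SVP in the gas phase. Going from B3LYP-D3(BJ)/def2-SVP to B3LYP/def2-SVP//B3LYP-D3(BJ)/def2-SVP, in electronic energy in the gas phase, raises the barrier, counted from the separated molecules, by 3.5 kcal/mol.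

Two further levels differ from that of the optimisation in functional and basis set alike. Take M06-2X/def2-TZVP next. Its single point comes to a 39.9 kcal/mol barrier in electronic energy above the separated molecules at M06-2X/def2-TZVP//B3LYP-D3(BJ)/def2-SVP in the gas phase. For the step as a whole, the computed value is a -16.9 kcal/mol reaction energy in electronic energy between the separate, relaxed molecules of the two sides at M06-2X/def2-TZVP//B3LYP-D3(BJ)/def2-SVP in the gas phase. Going from B3LYP-D3(BJ)/def2-SVP to M06-2X/def2-TZVP//B3LYP-D3(BJ)/def2-SVP, in electronic energy in the gas phase, raises the barrier, counted from the separated molecules, by 11.2 kcal/mol.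

The remaining single point is at ωB97M-V/def2-TZVP, and it returns a 39.0 kcal/mol barrier in electronic energy above the separated molecules at ωB97M-V/def2-TZVP//B3LYP-D3(BJ)/def2-SVP in the gas phase. For the step as a whole, this single point returns a -14.7 kcal/mol reaction energy in electronic energy between the separate, relaxed molecules of the two sides at ωB97M-V/def2-TZVP//B3LYP-D3(BJ)/def2-SVP in the gas phase. Going from B3LYP-D3(BJ)/def2-SVP to ωB97M-V/def2-TZVP//B3LYP-D3(BJ)/def2-SVP, in electronic energy in the gas phase, raises the barrier, counted from the separated molecules, by 10.3 kcal/mol.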